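`CC(=O)O[C:3]1=[CH:5][CH2:9]N(C(C)=O)[CH2:1]1`

Start with the ring as drawn, which has five atoms. C3 carries the acetoxy group and is double-bonded to C5, and C5 is joined to C9. The ring nitrogen carries an acetyl group and sits between C9 and C1, and C1 closes the ring back to C3. Hydrogen H9 sits on C9 and hydrogen H1 sits on C1, so both reacting carbons stand next to the nitrogen. Drawn out, the reaction is `CC(=O)O[C:3]1=[CH:5][CH2:9]N(C(C)=O)[CH2:1]1>>CC(=O)O[c:3]1[cH:5][cH:9]n(C(C)=O)[cH:1]1.[H][H]`.

As drawn, from left to right, this step is a loss of dihydrogen from a five-membered ring (a 1,4-elimination across the ring).

The new H9-H1 bond forms, while H9-C9 and C1-H1 break.

The forecaster pictured both hydrogens leaving in one motion. It reasoned that two carbon-hydrogen bonds must break with only the new bond and the finished ring to pay the energy back. The forecaster assumed that most of that ring gain should arrive only after the transition state. It argued that the acetyl group should pull the nitrogen lone pair into the amide, and that the acetoxy group should be mildly withdrawing. Neither group should lower the barrier much. The forecaster thought that leftover lone-pair donation from nitrogen should loosen H9-C9 the more. H9-C9 should stretch first, and C1-H1 should follow as H9-H1 closes. The forecaster reasoned that a strongly exothermic step should put the transition state near the middle. A single saddle carrying all three bond changes should give one continuous stage.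

Now follow H9 and H1 along the path. What follows is electronic energy at B3LYP-D3(BJ)/def2-SVP in the gas phase, with each barrier counted from the minimum at the reactant end of the path, wherever nothing else is named. Bond orders are Wiberg bond orders in the IAO basis.

Where does the transition state lie? The transition state comes at 36% of the stretch of the path in which the bonds change. Turning to H9 and H1, 36% into the stretch of the path in which the bonds change, the electronic energy at B3LYP-D3(BJ)/def2-SVP in the gas phase stands at 58.3 kcal/mol above the minimum at the reactant end of the path; H9-H1 is 1.09 Å long (bond order 0.41), H9-C9 is 1.50 Å long (0.48), C1-H1 is 1.52 Å long (0.47).

The climb to this saddle comes out as a barrier of 61.1 kcal/mol in electronic energy above the minimum at the reactant end of the path at ωB97M-V/def2-TZVP//B3LYP-D3(BJ)/def2-SVP in the gas phase. The path's own figure is a barrier of 58.3 kcal/mol in electronic energy above the minimum at the reactant end of the path at B3LYP-D3(BJ)/def2-SVP in the gas phase. The blind forecast of 38.0 kcal/mol for the barrier in electronic energy above the minimum at the reactant end of the path at B3LYP-D3(BJ)/def2-SVP in the gas phase was 20.3 kcal/mol too low.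

Do the two carbon-hydrogen bonds go one after the other? The blind forecast that H9-C9 would change before C1-H1 along the path does not hold: along the path C1-H1 and H9-C9 change together. C1-H1 and H9-C9 are about equally far along at the transition state.

As for the position of the saddle, the blind forecast that the transition state would be central holds: the three forming and breaking bonds have made 46% of their change in bond order at the transition state, on average: by that measure (under 40% early, over 60% late) it is central; where it lies on the way, in per cent of the stretch, is another measure. The blind forecast that the path would run in one stage holds: along the path the bonds change in one stage.

Back on C9 and C1, 94% into the stretch of the path in which the bonds change, the electronic energy at B3LYP-D3(BJ)/def2-SVP in the gas phase stands at 30.4 kcal/mol above the minimum at the reactant end of the path; H9-H1 is 0.77 Å long (bond order 0.92), H9-C9 is 2.08 Å long (0.05), C1-H1 is 2.08 Å long (0.05). From the point at 94% of that stretch the energy has 15.8 kcal/mol yet to fall to the minimum at the product end of the path. The step carries a reaction energy of 14.6 kcal/mol in electronic energy between the minima at the two ends of the path at B3LYP-D3(BJ)/def2-SVP in the gas phase. At this level the step is uphill, so the forecaster's guess that it would be strongly exothermic does not hold.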